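Start with the groups on the reacting atoms, reading the reaction as drawn: `CO[B:1](OC)[CH2:2][C:8](c1ccccc1F)=[O:5]>>CO[B:1](OC)[O:5][C:8](c1ccccc1F)=[CH2:2]`. The step drawn here, read from left to right, is a 1,3-shift of boron from carbon to oxygen in an alpha-boryl ketone.

What do you find on boron? B1 carries two methoxy groups, and its third bond goes to C2, a methylene carbon with two hydrogens. What stands next to C2? That is C8, the carbonyl carbon, which links C2 to the aromatic ring and holds O5 by a double bond. And the ring itself? It is a six-membered benzene ring with a fluorine on the carbon adjacent to the one bonded to C8, so you are looking at an ortho-fluorophenyl group on the carbonyl carbon. In the reactant O5 has one neighbour, C8, and it carries nothing else.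

Now read the three atoms C2, C8 and O5 as a row. Boron starts on one end of that row and finishes on the other. Which bonds change? There are four of them. B1-O5 forms, a new bond from boron to the carbonyl oxygen. B1-C2 breaks. C2-C8 rises to a double bond. C8-O5 drops to a single bond. What stays as it was? The two methoxy groups, the fluorine and the aromatic ring keep all their bonds, and the two hydrogens stay on C2.

What is new in the product? Boron now holds three oxygens, O5 among them, O5 bridges B1 and C8, and C2 has become a methylene end doubly bonded to C8.

Both barriers are electronic energies in the gas phase, counted from the reactant at its lowest located minimum, on geometries from B3LYP-D3(BJ)/def2-SVP. +0.9 kcal/mol: by so much this step's barrier moves from M06-2X/def2-TZVP, 23.3 kcal/mol, to ωB97M-V/def2-TZVP, 24.2 kcal/mol. In its class, 59 steps computed alike, the same change comes to +0.5 kcal/mol in the median and to between +0.1 kcal/mol and +1.0 kcal/mol in eight of ten: this step lies inside that span. The class's median move, +0.5 kcal/mol, is small: what counts on a next step of this class computed alike is the allowance: the barrier at M06-2X/def2-TZVP with the median added came within 0.5 kcal/mol of the barrier at ωB97M-V/def2-TZVP in eight of ten or more of these steps. This step's own sum, 23.8 kcal/mol, misses its barrier at ωB97M-V/def2-TZVP by 0.4 kcal/mol: within the allowance; taken as it is, the barrier at M06-2X/def2-TZVP misses that at ωB97M-V/def2-TZVP by 0.9 kcal/mol; this step is itself among the 59 steps counted.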